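`Fc1ccc([C@H:1]2[CH:3]=[CH:7][S:4]2)cc1>>Fc1ccc(/[CH:1]=[CH:3]/[CH:7]=[S:4])cc1`

`CC(C)(C)O[C@H:1]1[CH:3]=[CH:7][S:4]1>>CC(C)(C)O/[CH:1]=[CH:3]/[CH:7]=[S:4]`

The two reactions shown share their class: either one, taken from left to right as drawn, is a four-electron ring opening of a 2H-thiete.

The 4-fluorophenyl member and the tert-butoxy member differ in one group, the one on C1, which each member is named for. On the left-hand side of each reaction stands a four-membered ring of three carbons and one sulfur, with one carbon-carbon double bond in the ring. On the right-hand side of each stands an open chain of three carbons ending in a sulfur atom, with two double bonds. The chain has its atoms in the order C1, C3, C7, S4; in the ring, S4 is also bonded to C1. In both reactions the S4-C1 bond breaks. The C3-C1 bond rises to a double bond, and the S4-C7 bond rises to a double bond. The C7-C3 bond drops to a single bond. The changed group sits on C1, an atom whose bonds change: on the left-hand side C1 is the ring carbon bonded to S4 and C3, on the right-hand side the chain end double-bonded to C3. In the 4-fluorophenyl member a carbon of the benzene ring is bonded to C1, and the fluorine stands para to it. In the tert-butoxy member an oxygen is bonded to C1, and that oxygen carries a carbon with three methyl groups.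

Either member's reaction energy is a difference between the reactant and the product, each at its lowest located minimum: right-hand side less left-hand side; lower means more negative or less positive, and a lower member is named only where the two differ by more than 1.0 kcal/mol; the same structures, those optimised at B3LYP-D3(BJ)/def2-SVP, are used at both levels; only the level changes; the reaction energies stay electronic and in the gas phase. At M06-2X/def2-TZVP, -9.1 kcal/mol is computed as the reaction energy of the 4-fluorophenyl member, -11.8 kcal/mol as that of the tert-butoxy member: a difference of 2.7 kcal/mol, and the tert-butoxy member lies lower. At ωB97M-V/def2-TZVP the reaction energy of the 4-fluorophenyl member is -7.1 kcal/mol and that of the tert-butoxy member -10.4 kcal/mol: the tert-butoxy member is lower in reaction energy by 3.3 kcal/mol. On paper, the tert-butoxy member's reaction forwards and the 4-fluorophenyl member's backwards add up to an exchange, whose energy is the tert-butoxy member's reaction energy less the 4-fluorophenyl member's. As the level changes, the 4-fluorophenyl member's reaction energy shifts by +2.0 kcal/mol, the tert-butoxy member's by +1.4 kcal/mol; the difference was -2.7 kcal/mol and becomes -3.3 kcal/mol: a change of 0.6 kcal/mol. Within the class (120 counted pairs from 97 reactions), 0.4 kcal/mol is the median size of a difference's change, 1.4 kcal/mol that of a reaction energy's shift; in eight pairs out of ten the change is 0.7 kcal/mol or less; ranking is possible at M06-2X/def2-TZVP for 87 pairs: at ωB97M-V/def2-TZVP the ranking comes out the same in 84, opposite in none, too close to call in 3; this pair was itself counted for the class. Given a further pair from this class, the difference at M06-2X/def2-TZVP is kept as the estimate at ωB97M-V/def2-TZVP, with 0.7 kcal/mol either way covering eight cases out of ten; in 84 of the 87 ranked pairs the lower member stays the same; for a single reaction energy the median shift is 1.4 kcal/mol: at least twice a difference's 0.4 kcal/mol; the accuracy of either level is not what these counts test. The rule, applied to this pair, misses by 0.6 kcal/mol, within the 0.7 kcal/mol allowed; at M06-2X/def2-TZVP as at ωB97M-V/def2-TZVP, the lower reaction energy belongs to the tert-butoxy member.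

How often such an estimate holds was counted on some computed cases of the class; for further cases it may hold less often.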